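Which way round does this alkyne add to the nitrone, and how high is the barrier each way?

Let us start with what the drawing tells us, before any energy comes in. The three-atom unit is `COC(=O)C[N+:9](=[CH2:1])[O-:3]`. C1 is a bare methylene end, joined by a double bond to N9, and it bears only hydrogens. O3 stands on N9 and carries the formal negative charge, while N9 carries the formal positive charge. N9 also bears a methylene group that leads on to the methyl ester. The partner is `Brc1ccc([C:5]#[CH:4])cc1`. At one end of its triple bond, C4 bears a single hydrogen. At the other end, C5 bears the bromophenyl ring.

Now look at the fork. C1 and O3 must each find a new partner, and each alkyne carbon can take only one of them. Two bonds form in either case, and a ring of five atoms closes. On the substituted carbon at carbon path, C1-C5 and O3-C4 form, giving `COC(=O)C[N:9]1[CH2:1][C:5](c2ccc(Br)cc2)=[CH:4][O:3]1`. On the substituted carbon at oxygen path, C1-C4 and O3-C5 form, giving `COC(=O)C[N:9]1[CH2:1][CH:4]=[C:5](c2ccc(Br)cc2)[O:3]1`. The names simply tell you which atom of the unit receives the ring-bearing carbon. Either way, C1-N9 drops to a single bond, and the ring keeps a double bond between C4 and C5.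

Here is what one would expect from the structures alone. The forecaster reasoned that the larger orbital coefficient of the alkyne would lie on C4 and that the matching one of the unit would lie on C1, so pairing these should favour C1-C4. The forecaster thought that the aryl ring would get in the way of a new bond from C1 to C5, and that O3 would tolerate that carbon better. The forecaster argued that the bromophenyl ring could stabilise partial positive character at the carbon that becomes bonded to oxygen. The forecaster expected that the path placing the ring on the oxygen-bearing carbon would have the lower barrier, by a moderate margin.

Here the level is ωB97M-V/def2-TZVP//B3LYP-D3(BJ)/def2-SVP in the gas phase, energies are told in electronic energy and a barrier is measured from the separated molecules, save where something else is named. On the ranking of the two paths, the blind forecast that the substituted carbon at oxygen path would have the lower barrier holds: the barrier in electronic energy above the separated molecules at ωB97M-V/def2-TZVP//B3LYP-D3(BJ)/def2-SVP in the gas phase on the substituted carbon at oxygen path, 9.2 kcal/mol, is lower than that on the substituted carbon at carbon path, 10.8 kcal/mol. The blind forecast of 3.0 kcal/mol for the gap by which the substituted carbon at oxygen path would lie below the other, both barriers taken in electronic energy above the separated molecules at ωB97M-V/def2-TZVP//B3LYP-D3(BJ)/def2-SVP in the gas phase, came out 1.4 kcal/mol too large, which counts as a hit.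

Let us walk along each path to its transition state. By bond order is meant the Wiberg bond order in the IAO basis, at B3LYP-D3(BJ)/def2-SVP. Start with the substituted carbon at carbon path, where the new bonds are C1-C5 and O3-C4. C1-C5 has made 30% of its change in bond order at the transition state of the substituted carbon at carbon path, and O3-C4 has made 31% of its change in bond order. O3-C4 and C1-C5 are about equally far along at the transition state of the substituted carbon at carbon path. Turn now to the substituted carbon at oxygen path, where the new bonds are C1-C4 and O3-C5. C1-C4 has made 34% of its change in bond order at the transition state of the substituted carbon at oxygen path, and O3-C5 has made 24% of its change in bond order.

With both paths measured from the same separated molecules, set their barriers side by side: the barrier in electronic energy above the separated molecules at ωB97M-V/def2-TZVP//B3LYP-D3(BJ)/def2-SVP in the gas phase of the substituted carbon at carbon path lies 1.6 kcal/mol above that of the substituted carbon at oxygen path. In the calculation, the substituted carbon at oxygen path is favoured over the substituted carbon at carbon path, of the paths computed.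

What sets the two transition states apart? Take the overall progress of the new bonds: the mean share of their change in bond order that the two forming bonds have made at the transition state of the substituted carbon at oxygen path, 29%, and that at the transition state of the substituted carbon at carbon path, 31%, are about the same. As for their place along the path, the transition state is early in both paths. The evenness of the two new bonds is the next question, and the synchronicity at the transition state of the substituted carbon at carbon path, 0.99, is larger than that at the transition state of the substituted carbon at oxygen path, 0.81.

Now go on to the two ring products themselves, where the reaction energy in electronic energy between the separate, relaxed molecules of the two sides at ωB97M-V/def2-TZVP//B3LYP-D3(BJ)/def2-SVP in the gas phase on the substituted carbon at carbon path, -53.2 kcal/mol, is higher than that on the substituted carbon at oxygen path, -55.9 kcal/mol. The calculation also holds a second pair of barriers, from the method used for the geometries: the barrier in electronic energy above the separated molecules at B3LYP-D3(BJ)/def2-SVP in the gas phase on the substituted carbon at carbon path, 4.9 kcal/mol, is higher than that on the substituted carbon at oxygen path, 2.9 kcal/mol.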